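Two groups flank the reacting atoms in `C[C:5](=[S:2])[O:9][c:7]1ccc(-c2ccncc2)cc1>>C[C:5]([S:2][c:7]1ccc(-c2ccncc2)cc1)=[O:9]`: a methyl group on C5, and a benzene ring, bearing a pyridine ring, that holds C7. The step drawn here, read from left to right, is a 1,3 shift of an aryl group from oxygen to sulfur in O-aryl thiono compounds. The molecule on the left is a thiono ester of acetic acid. In it, C5 has a double bond to S2 and a single bond to O9. O9 has two partners, C5 and C7, and S2 has C5 alone. C7 is a ring carbon with no hydrogen of its own, and each of the two ring carbons next to it carries a hydrogen. The ring carbon opposite C7 bears the pyridine ring, which is attached through the carbon opposite its nitrogen. Both rings of the biaryl unit are six-membered, and the nitrogen stands in the outer one. The molecule on the right is a thiol ester of acetic acid, an isomer of the one on the left. Its C7-S2 bond is new, and the C7-O9 bond is gone. O9-C5 rises to a double bond, and C5-S2 drops to a single bond. On this side, S2 has two partners, C5 and C7, and O9 is a terminal carbonyl oxygen on C5. All energies are electronic energies in the gas phase; a reaction energy is the difference between the reactant and the product, each at its lowest located minimum; both levels are run on one set of geometries, from B3LYP-D3(BJ)/def2-SVP. The reaction energy of this step is -11.0 kcal/mol at M06-2X/def2-TZVP, -12.0 kcal/mol at ωB97M-V/def2-TZVP: a shift of -1.0 kcal/mol. Within the class, over 253 counted steps, the same change of level shifts the reaction energy by -1.2 kcal/mol in the median, by -1.5 kcal/mol to -1.1 kcal/mol in eight of ten; among those counted, this step lies over that span. On a further step of the class, the estimate of the reaction energy at ωB97M-V/def2-TZVP is the value at M06-2X/def2-TZVP less 1.2 kcal/mol; 0.3 kcal/mol is the margin (how far that span reaches from its median); such a margin covers the move from one level to the other and says nothing of the error left at the second. On this step: -11.0 kcal/mol less 1.2 kcal/mol gives -12.2 kcal/mol, where ωB97M-V/def2-TZVP gives -12.0 kcal/mol, 0.2 kcal/mol away, inside the margin; if the 1.2 kcal/mol is left out, the gap comes to 1.0 kcal/mol; since the margin is the span's longer side, a step beyond the end nearer the median can still lie inside it.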